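Look at the two partners as drawn. In `[H]/N=C(C)/[C:1](C)=[N:9]/[H]`, C1 carries a methyl group and sits next to a second imine carbon, which has a methyl group of its own. N9, double-bonded to C1, carries one hydrogen. In `C[CH2:4][CH3:7]`, C4 is the middle carbon: it carries a methyl group, the hydrogen H4 and the neighbouring end carbon C7, which in turn carries H7.

Nothing here is a reagent I would normally pair with an imine, but the drawing is clear enough. The alkane hands over two hydrogens from neighbouring carbons, and the imine takes them up. C4-H4 and C7-H7 break, while H4-C1 and H7-N9 form. C4-C7 rises to a double bond and C1-N9 drops to a single bond. The products are `[CH2:7]=[CH:4]C` and `[H]/N=C(\C)[CH:1](C)[NH2:9]`, and the second imine unit stays as drawn. At the saddle point the reacting atoms form a ring of six atoms: C1, H4, C4, C7, H7 and N9.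

The saddle point and the minima on both sides were optimised at B3LYP-D3(BJ)/def2-SVP. Every other level is a single point on those geometries. How high is the barrier at each level, and how far does the number differ from one level to another? What does the step cost from one side to the other?

For everything that comes, energies are given in electronic energy at B3LYP-D3(BJ)/def2-SVP in the gas phase, unless something else is named, and a barrier is counted from the separated molecules. The geometry's own level gives a 42.9 kcal/mol barrier in electronic energy above the separated molecules at B3LYP-D3(BJ)/def2-SVP in the gas phase. The first single point comes to a 50.3 kcal/mol barrier in electronic energy above the separated molecules at B3LYP/def2-SVP//B3LYP-D3(BJ)/def2-SVP in the gas phase. Next in the row stands a 50.6 kcal/mol barrier in electronic energy above the separated molecules at M06-2X/def2-TZVP//B3LYP-D3(BJ)/def2-SVP in the gas phase. The last single point gives a 52.4 kcal/mol barrier in electronic energy above the separated molecules at ωB97M-V/def2-TZVP//B3LYP-D3(BJ)/def2-SVP in the gas phase.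

Now the two ends of the step, in the same order. The calculation puts the geometry's own level at a reaction energy of 13.5 kcal/mol in electronic energy between the separate, relaxed molecules of the two sides at B3LYP-D3(BJ)/def2-SVP in the gas phase. The first single point has a reaction energy of 14.0 kcal/mol in electronic energy between the separate, relaxed molecules of the two sides at B3LYP/def2-SVP//B3LYP-D3(BJ)/def2-SVP in the gas phase. Then comes a reaction energy of 10.7 kcal/mol in electronic energy between the separate, relaxed molecules of the two sides at M06-2X/def2-TZVP//B3LYP-D3(BJ)/def2-SVP in the gas phase. The row closes with a reaction energy of 11.2 kcal/mol in electronic energy between the separate, relaxed molecules of the two sides at ωB97M-V/def2-TZVP//B3LYP-D3(BJ)/def2-SVP in the gas phase.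

Back to the barrier, with each level now set against the geometry's own. Start with the dispersion term, which is what the first single point leaves out of the count. At B3LYP-D3(BJ)/def2-SVP, in electronic energy, the D3(BJ) dispersion term lowers the barrier, counted from the separated molecules, by 7.4 kcal/mol. For the next level in the row, going from B3LYP-D3(BJ)/def2-SVP to M06-2X/def2-TZVP//B3LYP-D3(BJ)/def2-SVP, in electronic energy in the gas phase, raises the barrier, counted from the separated molecules, by 7.8 kcal/mol. For the last one, going from B3LYP-D3(BJ)/def2-SVP to ωB97M-V/def2-TZVP//B3LYP-D3(BJ)/def2-SVP, in electronic energy in the gas phase, raises the barrier, counted from the separated molecules, by 9.5 kcal/mol.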